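Exam question: given the reaction `C1CCC(/[CH:1]=[S+:2]/[O-:4])C1.CC(=O)[C:8]#[CH:3]>>CC(=O)[C:8]1=[CH:3][C@@H:1](C2CCCC2)[S:2][O:4]1`, which bonds change, where along the path does the transition state lie, and how high is the barrier?

Two bonds form: C1-C3 and O4-C8. C1-S2 drops to a single bond, and C3-C8 drops from a triple bond to a double bond. As drawn, from left to right, this step is a 1,3-dipolar cycloaddition of a sulfine (a thiocarbonyl oxide) to an alkyne.

One reactant is built on a chain of three atoms, C1, S2 and O4. C1 carries the cyclopentyl group and one hydrogen and is doubly bonded to S2. S2 bears a formal positive charge and O4 a formal negative charge, with a single bond between the two. The other reactant is an alkyne. C3 is its terminal carbon, with one hydrogen, and C8 carries the acetyl group. The two ends of the chain, C1 and O4, meet the two alkyne carbons, C3 and C8, so a ring closes. The drawn product holds a ring of five atoms. Going round it one meets C1, S2, O4, C8 and C3. The double bond of the ring lies between C3 and C8, and C3 still carries its hydrogen. C1 keeps the cyclopentyl group, C8 keeps the acetyl group, and the formal charges are gone.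

Two questions stay open. What follows is electronic energy at B3LYP-D3(BJ)/def2-SVP in the gas phase wherever nothing else is named, with each barrier counted from the complex of the two partners. Bond orders are Wiberg bond orders in the IAO basis.

Where on the path does the transition state lie? The transition state comes at 34% of the stretch of the path in which the bonds change. Judged by how far the bond changes have come, the transition state is early. Look there at C1-C3 and O4-C8: 34% into the stretch of the path in which the bonds change, the electronic energy at B3LYP-D3(BJ)/def2-SVP in the gas phase stands at 16.4 kcal/mol above the complex of the two partners; C1-C3 is 2.08 Å long (bond order 0.41), O4-C8 is 2.41 Å long (0.19). The transition state carries a barrier of 16.4 kcal/mol in electronic energy above the complex of the two partners at B3LYP-D3(BJ)/def2-SVP in the gas phase. Beside it stands a barrier of 24.3 kcal/mol in electronic energy above the complex of the two partners at ωB97M-V/def2-TZVP//B3LYP-D3(BJ)/def2-SVP in the gas phase.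

Do C1-C3 and O4-C8 change together or one after the other? Along the path C1-C3 changes before O4-C8. In numbers, C1-C3 reaches half of its change at 38% of the stretch of the path in which the bonds change, and O4-C8 reaches half of its change at 65% of that stretch.

Turn again to C1-C3 and O4-C8: 97% into the stretch of the path in which the bonds change, the electronic energy at B3LYP-D3(BJ)/def2-SVP in the gas phase stands at 34.9 kcal/mol below the complex of the two partners; C1-C3 is 1.55 Å long (bond order 0.99), O4-C8 is 1.47 Å long (0.95). The point at 97% of that stretch is not the path's end: its energy stands 25.5 kcal/mol above the minimum at the product end of the path. The step has a reaction energy in electronic energy between the minima at the two ends of the path at B3LYP-D3(BJ)/def2-SVP in the gas phase that comes to -60.4 kcal/mol. A basis as small as def2-SVP describes oxidised sulfur poorly. On the same geometries the more reliable ωB97M-V/def2-TZVP gives this step a reaction energy of -50.5 kcal/mol.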